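I take the drawing as it stands: `C[N+:5](=[CH2:3])[N-:1]C(=O)C(F)(F)F.COB(OC)[C:8]#[CH:4]>>COB(OC)[C:8]1=[CH:4][N:1](C(=O)C(F)(F)F)[N:5](C)[CH2:3]1`. The forecaster thought of the trifluoroacetyl group on N1 straight away. It reasoned that this group would draw the negative charge of N1 into its carbonyl. That should make N1 a weaker nucleophile and push the barrier up.

As drawn, from left to right, this step is a 1,3-dipolar cycloaddition of an azomethine imine to an alkyne. Partner A is `[CH2:3]=[N+:5](C)[N-:1]C(=O)C(F)(F)F`, which bears N1, C3 and N5, and partner B is `[CH:4]#[C:8]B(OC)OC`, which bears C4 and C8.

Now I read the drawing myself. N1 carries the trifluoroacetyl group and a formal negative charge, and it is bonded to N5. N5 carries a methyl group and a formal positive charge, and a double bond ties it to C3. C8 carries boron, and boron carries two methoxy groups. C4 is the terminal alkyne carbon, with one hydrogen. Two bonds must form: C3-C8 and N1-C4. C3-N5 drops to a single bond, and C8-C4 drops to a double bond. The drawn product has a five-membered ring, and boron stays on its carbon-carbon double bond.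

The forecaster argued that N1 would stay the stronger nucleophilic end of partner A, with C3 as its electrophilic end. Boron's empty p orbital should leave C4 most open to attack. It concluded that N1-C4 would be the tight contact and that C3-C8 would be the loose one. The forecaster judged both partners to be electron-poor. The alkyne should also be stiff, and it would have to bend to react. The forecaster guessed a height for the barrier above the complex and a distance for each forming bond. It expected a saddle point central along the path.

That is the forecast, and I set it aside. I want the geometry before any energy. The saddle point carries a single imaginary frequency of 322i cm-1, and the path runs in one stage. Of the stretching of the two forming bonds in the imaginary mode, C3-C8 makes up 71%.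

I take the forming bonds one at a time. The optimised structure has a C3-C8 distance of 2.22 Å at the transition state. The forecast of 2.40 Å for C3-C8 came out 0.18 Å too long. The second forming bond shows an N1-C4 distance of 2.22 Å. The forecast of 2.15 Å for N1-C4 came out 0.07 Å too short, which counts as a hit. The product end brings a C3-C8 distance of 1.52 Å at the product end of the path and an N1-C4 distance of 1.40 Å.

By bond order is meant the Wiberg bond order in the IAO basis, by charge the IAO charge, at B3LYP-D3(BJ)/def2-SVP. The saddle point has a bond order of 0.31 for C3-C8 at the transition state and a bond order of 0.28 for N1-C4. The two drawn multiple bonds stand at a bond order of 1.44 for C3-N5 and a bond order of 2.48 for C8-C4. C3-C8 has covered 31% of the way to its product bond order, and N1-C4 has covered 25% of the way to its product bond order. The two forming bonds have made 28% of their change in bond order on average. I note a synchronicity of 0.90 at the transition state. The blind forecast that the transition state would be central does not hold: the saddle point is early.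

I turn to the orbitals of the two partners. The gap from the HOMO of partner A to the LUMO of partner B at B3LYP-D3(BJ)/def2-SVP, 6.3 eV, is larger than the gap from the HOMO of partner B to the LUMO of partner A at B3LYP-D3(BJ)/def2-SVP, 5.3 eV. For the two partners as wholes, the saddle point has a net charge of 0.01 e on partner A at the transition state and a net charge of -0.01 e on partner B at the transition state. On N1 the path starts with a charge of -0.38 e on N1 at the reactant end of the path, and the saddle point has a charge of -0.30 e on N1 at the transition state.

Now the energy. The setting, unless another is named: free energy (low modes after Grimme, 1 atm), M06-2X/def2-TZVP//B3LYP-D3(BJ)/def2-SVP, the gas phase, with a barrier measured from the complex of the two partners. The electronic distortion energy of partner B at B3LYP-D3(BJ)/def2-SVP in the gas phase, 7.3 kcal/mol, is smaller than that of partner A, 14.5 kcal/mol. Against that distortion stands an electronic interaction energy of -18.5 kcal/mol between the two distorted partners at the transition state at B3LYP-D3(BJ)/def2-SVP in the gas phase. The whole step comes with a reaction energy of -42.7 kcal/mol at M06-2X/def2-TZVP//B3LYP-D3(BJ)/def2-SVP in the gas phase, in free energy (low modes after Grimme, 1 atm), between the minima at the two ends of the path.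

Last, the climb itself. The barrier in free energy (low modes after Grimme, 1 atm) above the complex of the two partners in the gas phase, always with the saddle point and the minima on both sides as optimised at B3LYP-D3(BJ)/def2-SVP, comes to 11.7 kcal/mol at B3LYP-D3(BJ)/def2-SVP, 13.7 kcal/mol at B3LYP-D3(BJ)/def2-TZVP, 15.4 kcal/mol at M06-2X/6-311+G(d,p), 15.3 kcal/mol at ωB97X-D/6-311+G(d,p) and 16.0 kcal/mol at M06-2X/def2-TZVP. The blind forecast of 19.0 kcal/mol for the barrier in free energy (low modes after Grimme, 1 atm) above the complex of the two partners at M06-2X/def2-TZVP//B3LYP-D3(BJ)/def2-SVP in the gas phase came out 3.0 kcal/mol too high.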